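`CCOC(=O)/[CH:2]=[CH:4]/[O:7][CH2:9][C:6]#[CH:8]>>CCOC(=O)[C@H:2]([CH:8]=[C:6]=[CH2:9])[CH:4]=[O:7]`

`O=[N+]([O-])/[CH:2]=[CH:4]/[O:7][CH2:9][C:6]#[CH:8]>>O=[N+]([O-])[C@@H:2]([CH:8]=[C:6]=[CH2:9])[CH:4]=[O:7]`

The two reactions shown share their class: either one, taken from left to right as drawn, is a propargyl Claisen-type [3,3]-sigmatropic rearrangement to an allene.

One change separates the two structures: the ethoxycarbonyl member has an ethoxycarbonyl group on C2, and the nitro member has a nitro group there. The left-hand side of each reaction is a single open-chain molecule. It has a double bond between C2 and C4, an ether oxygen O7 joined to C4 and to the methylene carbon C9, and a terminal alkyne, C6 and C8, attached to C9. The right-hand side is again a single open-chain molecule. Here C2 carries the group, a hydrogen, the aldehyde carbon C4, and C8, which is one end of the allene C8, C6, C9. In both reactions C2-C8 forms and O7-C9 breaks. C4-O7 is single on the left and double on the right, and so is C9-C6. C2-C4 is double on the left and single on the right. C6-C8 is triple on the left and double on the right. On both sides the changed group sits directly on C2, an atom whose bonds change.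

Which member has the lower, that is the more negative, reaction energy is said only for differences above 1.0 kcal/mol; the reaction energies compared come from the single level B3LYP-D3(BJ)/def2-SVP, for the gas phase; one definition serves both members: right-hand side less left-hand side, taken between the reactant and the product, each at its lowest located minimum; structures are not part of the comparison: reactants and products are those of B3LYP-D3(BJ)/def2-SVP, and so are the harmonic frequencies; each free energy is that of ideal gases at 1 atm and 298.15 K.

Taken in electronic energy, the reaction energy is -15.9 kcal/mol in the ethoxycarbonyl member's case and -18.3 kcal/mol in the nitro member's; the nitro member's reaction energy is the lower of the two, by 2.4 kcal/mol.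

In free energy the reaction energy of the ethoxycarbonyl member is -18.2 kcal/mol and that of the nitro member -20.3 kcal/mol, so that the nitro member lies 2.1 kcal/mol lower.

The nitro member's reaction energy less the ethoxycarbonyl member's equals the energy of an exchange on paper, in which the nitro member's reaction runs forwards and the ethoxycarbonyl member's backwards.

As the kind of energy changes, the ethoxycarbonyl member's reaction energy shifts by -2.3 kcal/mol, the nitro member's by -2.0 kcal/mol; the difference was -2.4 kcal/mol and becomes -2.1 kcal/mol: a change of 0.3 kcal/mol.

For this class the count runs over 79 pairs, which draw on 54 reactions: the median shift of a reaction energy is 1.2 kcal/mol in size, the median change of a difference 0.9 kcal/mol; eight in ten differences change by 1.5 kcal/mol or less; ranking is possible in electronic energy for 69 pairs: in free energy the ranking comes out the same in 67, opposite in none, too close to call in 2; this pair is part of that count.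

For one more pair from the class, no correction is applied: the difference in electronic energy is taken over in free energy, and eight times out of ten that misses by 1.5 kcal/mol or less; of the 69 ranked pairs the ranking survives in 67; the 0.9 kcal/mol of a difference compares with 1.2 kcal/mol for a reaction energy on its own: larger, though not double; the accuracy of the harmonic treatment is not what these counts test.

This pair: a change of 0.3 kcal/mol in the difference, within the 1.5 kcal/mol that covers eight pairs in ten; and the nitro member keeps the lower reaction energy from electronic energy to free energy.

How often such an estimate holds was counted on some computed cases of the class; for further cases it may hold less often.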